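The bonds that have to be made and broken can be read from the reaction as drawn, `C[C:9](=O)[C:2](N)=O.C[C:3]1=[CH:5]C1>>C[C:9](=O)[C@@:3]1(C)C[C@H:5]1[C:2](N)=O`. Two carbon-carbon bonds form, C3-C9 and C5-C2, one breaks, C2-C9, and C3-C5 drops to a single bond. The molecule `C[C:9](=O)[C:2](N)=O` is built around two carbonyl carbons joined to each other: C9 carries a methyl group and a carbonyl oxygen, and C2 carries a carbonyl oxygen and an amino group. The molecule `C[C:3]1=[CH:5]C1` is a ring of three carbons: C3 bears a methyl group, C5 bears one hydrogen, the third ring atom is a methylene group, and C3-C5 is the double bond of the ring. In the product, `C[C:9](=O)[C@@:3]1(C)C[C@H:5]1[C:2](N)=O`, a ring of three carbons is present again, now saturated. C3 bears the methyl group and the acetyl group built on C9, and C5 bears its hydrogen and the amide group built on C2. The bond between the two carbonyl carbons is gone, and each of these carbons is bonded to one ring carbon. So the reaction places the two fragments of C2-C9 onto the two ends of C3-C5.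

Each changing bond can be followed by its length and its bond order, and the bond orders are of Wiberg's kind, in the IAO basis. Three questions stand open. Where on the path does the transition state lie? How high is it? Do the bonds change together or one after the other? Unless something else is named, an energy here is an electronic energy at B3LYP-D3(BJ)/def2-SVP in the gas phase, and a barrier is counted from the complex of the two partners.

The distances to look at are those between C3 and C9, between C5 and C2, and within C2-C9: at 4% of the stretch of the path in which the bonds change the electronic energy at B3LYP-D3(BJ)/def2-SVP in the gas phase is 21.3 kcal/mol above the complex of the two partners, with C3-C9 at 2.26 Å (bond order 0.13), C5-C2 at 2.52 Å (0.03), C2-C9 at 1.56 Å (0.87).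

The next place to look at is the saddle point, where the reacting atoms C2, C3, C5 and C9 form a ring of four atoms. The transition state lies at 45% of the stretch of the path in which the bonds change. The same distances give the shape of this ring: at 45% of the stretch of the path in which the bonds change the electronic energy at B3LYP-D3(BJ)/def2-SVP in the gas phase is 51.5 kcal/mol above the complex of the two partners, with C3-C9 at 1.65 Å (bond order 0.72), C5-C2 at 2.26 Å (0.18), C2-C9 at 1.79 Å (0.60). Judged by how far the bond changes have come, the transition state is central. In the calculation the climb to the saddle point comes out as a 51.5 kcal/mol barrier in electronic energy above the complex of the two partners at B3LYP-D3(BJ)/def2-SVP in the gas phase, beside a 53.3 kcal/mol barrier in electronic energy above the complex of the two partners at ωB97M-V/def2-TZVP//B3LYP-D3(BJ)/def2-SVP in the gas phase.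

The sequence of the bond changes comes next. Along the path the bonds change in one stage. Along the path C3-C9 changes before C5-C2, and along the path C2-C9 lags behind C3-C9. Bond by bond, C3-C9 is half changed at 33% of the stretch of the path in which the bonds change, C5-C2 is half changed at 62% of that stretch, and C2-C9 is half changed at 52% of that stretch.

What remains to look at is the pair C5 and C2, where a new bond closes, and the pair C2 and C9, where a bond is lost. At 97% of the stretch of the path in which the bonds change the electronic energy at B3LYP-D3(BJ)/def2-SVP in the gas phase is 14.0 kcal/mol below the complex of the two partners, with C3-C9 at 1.50 Å (bond order 0.96), C5-C2 at 1.71 Å (0.87), C2-C9 at 2.39 Å (0.03). The point at 97% of that stretch is not the path's end: its energy stands 32.7 kcal/mol above the minimum at the product end of the path. The calculation gives a -46.7 kcal/mol reaction energy in electronic energy between the minima at the two ends of the path at B3LYP-D3(BJ)/def2-SVP in the gas phase.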